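Read the groups off the drawing: a methyl group stands on one alkyne carbon, on the other stands a methylene that links to the methyl ester group, and the partner is a chain of three atoms: `[N-:2]=[N+:6]=[O:4].COC(=O)C[C:5]#[C:8]C>>COC(=O)C[c:5]1[o:4][n:6][n:2][c:8]1C`. As drawn, from left to right, this step is a 1,3-dipolar cycloaddition of nitrous oxide to an alkyne.

In the alkyne `C[C:8]#[C:5]CC(=O)OC`, C8 carries the methyl group and C5 carries the methylene, whose next neighbour is the carbonyl carbon of the ester group. Each of these two alkyne carbons has one substituent and shares the triple bond C5-C8. In nitrous oxide `[N-:2]=[N+:6]=[O:4]`, the chain runs N2, N6, O4, with N6 in the middle. As drawn, N2 is the end with the formal negative charge, N6 holds the formal positive charge, and O4 is the other end, doubly bonded to N6. Two bonds form: O4 joins C5 in the new bond O4-C5, and N2 joins C8 in the new bond N2-C8. O4-N6 drops to a single bond, and C5-C8 drops to a double bond. The product `COC(=O)C[c:5]1[o:4][n:6][n:2][c:8]1C` has a new five-membered ring, in which C5 now bears O4 and the methylene, and C8 bears N2 and the methyl group.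

Both barriers count from the separated molecules, at B3LYP-D3(BJ)/def2-SVP in the gas phase, with geometries and harmonic frequencies of that level; in this class two molecules meet at the saddle point. To the electronic barrier is added the change in zero-point energy, the energy that a molecule's vibrations keep even at absolute zero. This step's barrier goes from 23.2 kcal/mol in electronic energy to 23.9 kcal/mol with zero-point energy: by +0.7 kcal/mol. Over 119 counted steps of the class: a median correction of +0.6 kcal/mol, +0.5 kcal/mol to +0.7 kcal/mol for four in five; this step's correction lies at the upper end of that range. On a further step of the class add 0.6 kcal/mol to the electronic barrier and keep a margin of 0.1 kcal/mol: that held in at least four of five counted steps. 23.2 kcal/mol plus 0.6 kcal/mol makes 23.8 kcal/mol; computed: 23.9 kcal/mol; the gap, 0.1 kcal/mol, lies inside the margin.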